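Let us put the ring on the board and read what is attached to it: `O=[C:5]1[CH:4]=[CH:3][C@:6]1(F)C(F)(F)F`. There are four ring atoms: the carbonyl carbon C5, then C4 and C3 joined by a double bond, and C6, bonded to both C3 and C5. C6 carries a fluorine and a trifluoromethyl group and has no hydrogen. C5 bears the carbonyl oxygen, and C3 and C4 carry one hydrogen each.

Now the reacting bonds. In each path C5-C6 breaks, C5-C4 rises to a double bond, C3-C6 rises to a double bond, and C4-C3 drops to a single bond. The ring is gone at the end, and C5 is the central carbon of a ketene, bonded to the oxygen and to C4. We write both reactions out: `O=[C:5]1[CH:4]=[CH:3][C@:6]1(F)C(F)(F)F>>O=[C:5]=[CH:4]/[CH:3]=[C:6](\F)C(F)(F)F` for the Z-alkene path and `O=[C:5]1[CH:4]=[CH:3][C@@:6]1(F)C(F)(F)F>>O=[C:5]=[CH:4]/[CH:3]=[C:6](/F)C(F)(F)F` for the E-alkene path. The E-alkene path is drawn from `O=[C:5]1[CH:4]=[CH:3][C@@:6]1(F)C(F)(F)F`, with the opposite handedness at C6. The two drawn reactants are mirror images, and either enantiomer can take either path. The fork lies in the name of the new alkene: the Z-alkene path ends at `O=C=C/C=C(\F)C(F)(F)F` and the E-alkene path at `O=C=C/C=C(/F)C(F)(F)F`.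

From the structures one would expect the two paths to differ in which group on C6 swings inward and which swings outward as the ring opens. The forecaster pictured fluorine going outward and the trifluoromethyl group inward on the E-alkene path, with the roles reversed on the Z-alkene path. The forecaster reasoned that fluorine would strongly prefer the outward turn, because an inward turn would force its filled orbital into repulsive overlap with the breaking bond. The forecaster thought that outward rotation would let fluorine mix favorably with the emerging empty combination. The forecaster reasoned that the trifluoromethyl group would find the inward turn less punishing, since it would have no lone pairs to push. The forecaster argued that an inward trifluoromethyl group would still have to pass near the carbon-oxygen fragment of the forming ketene. The forecaster expected that the E-alkene path would have the lower barrier, and it guessed that the gap would be clear.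

Now the energies. Unless something else is named, an energy here is an electronic energy at ωB97M-V/def2-TZVP on geometries from B3LYP-D3(BJ)/def2-SVP in the gas phase, and a barrier is counted from the reactant at its lowest located minimum. The blind forecast that the E-alkene path would have the lower barrier holds: the barrier in electronic energy above the reactant at its lowest located minimum at ωB97M-V/def2-TZVP//B3LYP-D3(BJ)/def2-SVP in the gas phase on the E-alkene path, 26.4 kcal/mol, is lower than that on the Z-alkene path, 35.4 kcal/mol. On the size of the gap, the blind forecast of 6.0 kcal/mol for the gap by which the E-alkene path would lie below the other, both barriers taken in electronic energy above the reactant at its lowest located minimum at ωB97M-V/def2-TZVP//B3LYP-D3(BJ)/def2-SVP in the gas phase, came out 3.0 kcal/mol too small. Stated as one number, the barrier in electronic energy above the reactant at its lowest located minimum at ωB97M-V/def2-TZVP//B3LYP-D3(BJ)/def2-SVP in the gas phase of the Z-alkene path lies 9.0 kcal/mol above that of the E-alkene path. The E-alkene path is favoured over the Z-alkene path, of the paths computed.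

At the two saddle points we look at the breaking bond, where C5-C6 at the E-alkene transition state, 2.17 Å, and that bond at the Z-alkene transition state, 2.14 Å, are about the same. How far have the bonds moved by then? For that measure, bond orders are Wiberg bond orders in the IAO basis, at B3LYP-D3(BJ)/def2-SVP. The transition state is late in both paths.

What about the two products? The reaction energy in electronic energy between the separate, relaxed molecules of the two sides at ωB97M-V/def2-TZVP//B3LYP-D3(BJ)/def2-SVP in the gas phase on the Z-alkene path, -5.6 kcal/mol, is lower than that on the E-alkene path, -2.3 kcal/mol.

One more pair of barriers belongs on the board: the barrier in electronic energy above the reactant at its lowest located minimum at B3LYP-D3(BJ)/def2-SVP in the gas phase on the Z-alkene path, 31.9 kcal/mol, is higher than that on the E-alkene path, 22.6 kcal/mol.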